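`CC[N+:6](=[CH2:4])[O-:8].C/[CH:9]=[CH:2]/[N+](=O)[O-]>>CC[N:6]1[CH2:4][C@H:2]([N+](=O)[O-])[C@@H:9](C)[O:8]1`

`CC[N+:6](=[CH2:4])[O-:8].C/[CH:2]=[CH:9]/C>>CC[N:6]1[CH2:4][C@@H:2](C)[C@H:9](C)[O:8]1`

Read from left to right, both reactions drawn here are of one class: each is a 1,3-dipolar cycloaddition of a nitrone to an alkene.

The nitro member and the methyl member start from one and the same nitrone, a chain of three atoms: C4, a methylene end, is double-bonded to N6, N6 carries an ethyl group and a formal positive charge, and O8, singly bonded to N6, carries a formal negative charge. The other molecule in each reaction is an alkene with a C2-C9 double bond and a methyl group on C9. In both reactions two new bonds form: C4-C2 closes at one end of the nitrone and O8-C9 at the other. C4-N6 drops to a single bond, and C2-C9 drops to a single bond. No bond breaks, and the formal charges on N6 and O8 are absent from the drawn products. The one group that is changed stands on C2: the alkene of the nitro member carries a nitro group there, and that of the methyl member carries a methyl group. The varied group therefore sits directly on an atom that gains a bond. Each product is a saturated ring of five atoms, N6, C4, C2, C9 and O8, which keeps the ethyl group on N6 and the methyl group on C9.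

A barrier means, for both members, the height above the separated molecules; the kind of energy and the level stay the same throughout: electronic energy, at B3LYP-D3(BJ)/def2-SVP; a gap is called only where it is larger than 1.0 kcal/mol; both media use one set of geometries, optimised in the gas phase. Where a member can go endo or exo, its exo transition state is the one taken; the endo paths are not compared here. In the gas phase the calculation gives 2.9 kcal/mol for the nitro member and 11.3 kcal/mol for the methyl member, a gap of 8.4 kcal/mol with the nitro member as the lower. In a conductor-like polarizable continuum model of toluene the barrier is 3.9 kcal/mol for the nitro member and 12.7 kcal/mol for the methyl member; the gap is 8.8 kcal/mol, and the lower barrier is the nitro member's. Set against the gas phase, the conductor-like model of toluene moves the nitro member's barrier by +1.0 kcal/mol and the methyl member's by +1.4 kcal/mol: the gap (the methyl member's barrier less the nitro member's) goes from +8.4 kcal/mol to +8.8 kcal/mol and so moves by 0.4 kcal/mol. With 348 pairs of 443 reactions of this class counted, by size, the median move is 1.7 kcal/mol for a barrier and 0.3 kcal/mol for a gap, and eight gaps of ten move by 0.5 kcal/mol or less; the order that is called in the gas phase, in 252 pairs, stands in the conductor-like model of toluene in 236, is turned round in none and is too close to call in 16; this pair is among those counted. Where a further pair of the class comes in, carry the gap over from the gas phase to the conductor-like model of toluene unchanged and allow 0.5 kcal/mol, which covers eight cases of ten; a single barrier is another matter: its median move, 1.7 kcal/mol, is at least twice the gap's, 0.3 kcal/mol; how true the continuum model is lies outside these numbers. The gap of this pair moves by 0.4 kcal/mol, which lies within the 0.5 kcal/mol that covers eight cases of ten; and the order stands: the lower barrier is the nitro member's in the gas phase and in the conductor-like model of toluene.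

How often such an estimate holds was counted on some computed cases of the class; for further cases it may hold less often.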